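Let us start with the bonds that have to be made and broken, and you can read them by their atom labels in this reaction: `[CH3:1][OH:7].CC(C)(c1ncco1)[CH:8]=[O:9]>>[CH2:1]=[O:7].CC(C)(c1ncco1)[CH2:8][OH:9]`. The step drawn here, read from left to right, is an uncatalysed transfer of two hydrogens from an alcohol to a carbonyl group. Which bonds are they? Two bonds form, H1-C8 and H7-O9, and two break, H1-C1 and O7-H7. Two further bonds change their order: C1-O7 rises to a double bond, and C8-O9 drops to a single bond.

What is the alcohol? It is methanol, `[CH3:1][OH:7]`. C1 carries three hydrogens, H1 among them, and is bonded to O7, and O7 carries H7.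

What is the carbonyl compound? It is the aldehyde `CC(C)([CH:8]=[O:9])c1ncco1`. C8 carries one hydrogen, the doubly bonded O9 and a quaternary carbon. That quaternary carbon bears two methyl groups and an oxazole ring. Count the ring and you find five atoms: three carbons, one nitrogen and one oxygen. The quaternary carbon is bonded to the ring carbon that stands between the nitrogen and the oxygen. The carbon next to C8 carries no hydrogen at all. None of the bonds in the ring or in the methyl groups is among those that change.

What do you have on the right? O7 is now doubly bonded to C1, which retains two hydrogens: this is formaldehyde, `[CH2:1]=[O:7]`. C8 now bears the former H1 beside its own hydrogen, and O9 bears the former H7: this is the new primary alcohol, `CC(C)(CO)c1ncco1`.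

Barriers from the separated molecules, in electronic energy, in the gas phase, on geometries optimised at B3LYP-D3(BJ)/def2-SVP. The barrier of this step: 24.2 kcal/mol at B3LYP/def2-SVP; 19.1 kcal/mol at B3LYP-D3(BJ)/def2-SVP; the move, -5.1 kcal/mol. That move has a median of -5.1 kcal/mol in its class (92 steps computed alike) and runs from -6.5 kcal/mol to -4.1 kcal/mol in eight of ten: this step lies inside that span. The barrier at B3LYP/def2-SVP with the class's median added came within 1.4 kcal/mol of the barrier at B3LYP-D3(BJ)/def2-SVP in eight of ten or more of these steps: allow for as much on a next step of the class. For this step the sum is 19.1 kcal/mol and the barrier at B3LYP-D3(BJ)/def2-SVP 19.1 kcal/mol: 0.0 kcal/mol apart, within the allowance; without the median added the miss is 5.1 kcal/mol; this step is one of the 92 steps counted. B3LYP-D3(BJ)/def2-SVP puts this step's barrier too low: on the same geometries ωB97M-V/def2-TZVP gives 27.9 kcal/mol.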